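In `CCC/[C:5](C)=[S+:8]/[O-:6].C[C:1]#[C:7]C=O>>CCC[C@@:5]1(C)[S:8][O:6][C:7](C=O)=[C:1]1C`, the bonds to be made are C5-C1 and O6-C7. No bond present in the partners is lost outright. What gives way is multiple bonding: C5-S8 drops to a single bond and C1-C7 drops to a double bond.

What does each partner bring to these changes? One partner has C5 doubly bonded to S8 and S8 singly bonded to O6. S8 bears a positive formal charge and O6 a negative one. C5 also carries a methyl group and a propyl group. The other partner holds the triple bond C1-C7, with a methyl group on C1 and an aldehyde group on C7.

Which end meets which? C5 is the carbon end of the three-atom chain C5, S8, O6, and O6 is its oxygen end. C5 meets C1, the carbon with the methyl group. O6 meets C7, the carbon with the aldehyde group. The carbon-oxygen double bond of the aldehyde group is drawn unchanged in the product.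

What does the product look like? The chain and the two carbons of the triple bond close a ring of five atoms, running C5, S8, O6, C7, C1 and back to C5. The ring holds one double bond, C1-C7. S8 and O6 are neutral as drawn, and S8-O6 is drawn single on both sides. C5 is now a stereocentre, bearing the methyl group, the propyl group, S8 and C1.

How are the reacting atoms arranged at the saddle point? They form a ring of five atoms, C5, C1, C7, O6 and S8, and C5-C1 and O6-C7 both form in the same step.

What does it cost to reach that ring?

Energies are electronic, at B3LYP-D3(BJ)/def2-SVP; the barrier is counted from the complex of the two partners; each number in a solvent rests on single points at the gas-phase geometries and is set against the gas phase; 0.5 kcal/mol or less counts as about the same. The calculation finds for this step a barrier of 20.9 kcal/mol in the gas phase.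

For acetonitrile, the conductor-like model raises the barrier by 2.2 kcal/mol; SMD raises it by 2.3 kcal/mol. For toluene, the conductor-like model raises the barrier by 1.1 kcal/mol; SMD raises it by 1.3 kcal/mol. In the conductor-like model the barrier comes out 1.1 kcal/mol higher in acetonitrile than in toluene.

The charges are IAO charges. The labelled atoms are C1 and C7 of the triple bond and C5, S8 and O6 of the other partner; at them C5-C1 and O6-C7 form, C5-S8 drops to a single bond, C1-C7 drops to a double bond, and S8-O6 is drawn single on both sides. The labelled atoms bear 0.44 e less charge, whatever its sign, at the transition state than at the reactant end of the path. Take 100 steps computed alike whose labelled atoms bear over 0.10 e less charge, signs aside, at the transition state: acetonitrile in the conductor-like model lowers the barrier in 31 of them, leaves it about the same in 36 and raises it in 33; this step is among the 33 with the higher barrier; in SMD acetonitrile raises this step's barrier. A basis as small as def2-SVP describes oxidised sulfur poorly. This step's gas-phase barrier is better taken from ωB97M-V/def2-TZVP, which on the same geometries gives 28.6 kcal/mol.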